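Student: when somebody quotes the barrier of this rearrangement, which number do they mean?

Tutor: Let us begin with the molecule as drawn, `CCO[C@H:2]([O:1][CH:7]=[CH2:5])[CH:4]=[CH2:3]`. C2 carries four different things: a hydrogen, an ethoxy group, the oxygen O1 and the vinyl carbon C4. O1 in turn bears a vinyl group made of C7 and C5, and C4 is doubly bonded to the methylene end C3. In the product `CCO/[CH:2]=[CH:4]/[CH2:3][CH2:5][CH:7]=[O:1]` the bond C5-C3 forms and the bond O1-C2 breaks. C7-O1 rises to a double bond, C2-C4 rises to a double bond, C5-C7 drops to a single bond and C4-C3 drops to a single bond. At the transition state the reacting atoms form a ring of six atoms, in the boat shape.

The forecaster reasoned that the ethoxy group on C2 would support positive character developing on that carbon as its bond to oxygen stretches, and that this would ease the climb. It reasoned that the boat shape would cost extra against a chair, and that the ethoxy group would add a further cost. For the reaction energy the forecaster expected a release from trading a carbon-carbon pi bond for a carbonyl, and it thought that the enol ether in the product would add to it. It thought that a stabilisation of the acetal would be given up along the way, so the release was expected to be trimmed somewhat.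

Before any number, the convention: energies are given in electronic energy at ωB97M-V/def2-TZVP//B3LYP-D3(BJ)/def2-SVP in the gas phase, unless something else is named, and a barrier is counted from the reactant at its lowest located minimum. In that convention the saddle point stands for a 32.8 kcal/mol barrier in electronic energy above the reactant at its lowest located minimum at ωB97M-V/def2-TZVP//B3LYP-D3(BJ)/def2-SVP in the gas phase. The blind forecast of 33.0 kcal/mol for the barrier in electronic energy above the reactant at its lowest located minimum at ωB97M-V/def2-TZVP//B3LYP-D3(BJ)/def2-SVP in the gas phase was 0.2 kcal/mol too high, which counts as a hit. On the balance between the two sides, the blind forecast of -20.0 kcal/mol for the reaction energy in electronic energy between the separate, relaxed molecules of the two sides at ωB97M-V/def2-TZVP//B3LYP-D3(BJ)/def2-SVP in the gas phase was 3.0 kcal/mol too low.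

Now the kind of energy. Zero-point energy is the vibrational energy that a molecule keeps even in its lowest vibrational state. Adding it has this effect: going from electronic energy to electronic energy with zero-point energy at B3LYP-D3(BJ)/def2-SVP in the gas phase lowers the barrier, counted from the reactant at its lowest located minimum, by 1.3 kcal/mol. One kind further, going from electronic energy to enthalpy at B3LYP-D3(BJ)/def2-SVP in the gas phase lowers the barrier, counted from the reactant at its lowest located minimum, by 1.6 kcal/mol. With free energy, going from electronic energy to free energy (harmonic, 1 atm) at B3LYP-D3(BJ)/def2-SVP in the gas phase moves the barrier, counted from the reactant at its lowest located minimum, by 0.8 kcal/mol, which counts as about the same. With the low modes treated after Grimme and the other standard state, the calculation arrives at a 31.9 kcal/mol barrier in free energy (low modes after Grimme, 1 M) above the reactant at its lowest located minimum at ωB97M-V/def2-TZVP//B3LYP-D3(BJ)/def2-SVP in the gas phase.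

Then there is the starting point of the count. The path from the saddle point back toward the reactant ends in a minimum of its own, and counting from there yields a 32.0 kcal/mol barrier in electronic energy above the minimum at the reactant end of the path at ωB97M-V/def2-TZVP//B3LYP-D3(BJ)/def2-SVP in the gas phase.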